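`C[C:6]1(C)[N:4]=[N:9][C:5](CC(F)(F)F)(CC(F)(F)F)[S:1]1`

A: Start with the ring as drawn. The ring has five members. C6 carries two methyl groups, C5 carries two trifluoroethyl groups, and S1 links those two carbons. N4 sits on C6, N9 sits on C5, and a double bond joins N4 and N9. The step as drawn is `C[C:6]1(C)[N:4]=[N:9][C:5](CC(F)(F)F)(CC(F)(F)F)[S:1]1>>C[C:6](C)=[S+:1][C-:5](CC(F)(F)F)CC(F)(F)F.[N:4]#[N:9]`

B: Which bonds go?

A: C6-N4 breaks and N9-C5 breaks. As drawn, from left to right, this step is a loss of dinitrogen from a 2,5-dihydro-1,3,4-thiadiazole to a reactive thiocarbonyl ylide, which goes on to a thiirane in the Barton-Kellogg olefination.

B: Could the groups tell us which of the two gives way first?

A: The forecaster reasoned that the lone pair on S1 would stabilise C6 as its bond to N4 lengthened. It thought the two methyl groups would add their own donation. In the forecaster's view the trifluoroethyl groups would be hostile to cation character on C5 but comfortable with the negative charge that C5 ends up with. The forecaster concluded that C6-N4 should stretch well ahead of N9-C5.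

B: What shape of path would that give?

A: One saddle should come with a distinct second phase of bond release behind it, so the forecaster expected a path in two stages.

B: And where would the saddle sit?

A: The forecaster judged that the charge-separated ylide would offset the gain from the triple bond. That should place the transition state near the middle. The forecaster inferred the height of the barrier from the gentle heating it expected this loss to need.

B: On what terms do the numbers come?

A: Energies are given in electronic energy at B3LYP-D3(BJ)/def2-SVP in the gas phase, unless something else is named, and a barrier is counted from the minimum at the reactant end of the path. The charges are IAO charges and the bond orders are of Wiberg's kind, in the IAO basis.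

B: Where does the transition state lie?

A: The transition state comes at 41% of the stretch of the path in which the bonds change. The blind forecast that the transition state would be central holds: judged by how far the bond changes have come at the transition state, 54% on average (under 40% early, over 60% late), the transition state is central; the per cent of the stretch says where it lies on the way, which is another measure.

B: What do C6-N4 and N9-C5 look like there?

A: 41% into the stretch of the path in which the bonds change, the electronic energy at B3LYP-D3(BJ)/def2-SVP in the gas phase stands at 27.3 kcal/mol above the minimum at the reactant end of the path; C6-N4 is 1.95 Å long (bond order 0.47), N9-C5 is 2.10 Å long (0.43). The guess that C6-N4 would stretch well ahead does not hold here, as N9-C5 is the longer bond.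

B: How do those two bonds stand against each other at the transition state?

A: N9-C5 and C6-N4 are about equally far along at the transition state. On the sequence of the two bonds, the blind forecast that C6-N4 would change before N9-C5 along the path has the numbers leaning against it: they put N9-C5 slightly ahead, though not by enough on every measure for a firm call.

B: How high is the climb?

A: The calculation gives a 31.8 kcal/mol barrier in electronic energy above the minimum at the reactant end of the path at ωB97M-V/def2-TZVP//B3LYP-D3(BJ)/def2-SVP in the gas phase. The path itself carries a 27.3 kcal/mol barrier in electronic energy above the minimum at the reactant end of the path at B3LYP-D3(BJ)/def2-SVP in the gas phase. The blind forecast of 24.0 kcal/mol for the barrier in electronic energy above the minimum at the reactant end of the path at B3LYP-D3(BJ)/def2-SVP in the gas phase came out 3.3 kcal/mol too low.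

B: And the shape of the path?

A: The blind forecast that the path would run in two stages does not hold: the path has a single stage.

B: What do C6-N4 and N9-C5 show further along?

A: 74% into the stretch of the path in which the bonds change, the electronic energy at B3LYP-D3(BJ)/def2-SVP in the gas phase stands at 19.4 kcal/mol above the minimum at the reactant end of the path; C6-N4 is 2.40 Å long (bond order 0.13), N9-C5 is 2.46 Å long (0.13). The point at 74% of that stretch is not the path's end: its energy stands 12.7 kcal/mol above the minimum at the product end of the path. The calculation arrives at a reaction energy in electronic energy between the minima at the two ends of the path at B3LYP-D3(BJ)/def2-SVP in the gas phase that comes to 6.7 kcal/mol. This step's reaction energy is better taken from ωB97M-V/def2-TZVP, which on the same geometries gives +4.3 kcal/mol.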